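How far along its path does the saddle point lie when this nitrile sulfide meets this alkene?

Start at the reactant end of the path, where every bond is still as drawn in the two separate molecules, and read the reaction as written: `CC[C:4]#[N+:3][S-:5].C[C:8](C)=[CH:9]CC#N>>CC[C:4]1=[N:3][S:5][C:8](C)(C)[C@H:9]1CC#N`. As drawn, from left to right, this step is a 1,3-dipolar cycloaddition of a nitrile sulfide to an alkene.

Take the molecules one at a time. One is `CC[C:4]#[N+:3][S-:5]`, a chain of three heavy atoms, C4, N3 and S5, with an ethyl group on C4. C4 is drawn with a triple bond to N3. N3 bears the formal positive charge, and S5, at the end of the chain, bears the formal negative charge. The other is `C[C:8](C)=[CH:9]CC#N`, whose double bond joins C8 and C9. C8 bears two methyl groups and no hydrogen. C9 bears one hydrogen and a cyanomethyl group, which is a methylene link carrying a cyano group. None of the atoms of that cyano group has a label, and none of its bonds is among those that change.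

Now match the ends. C4, with its ethyl group, meets C9, with its hydrogen and cyanomethyl group. S5 meets C8, with its two methyl groups. Two bonds form, C4-C9 and S5-C8, and no bond breaks. C9-C8 drops to a single bond. C4-N3 is drawn triple in the reactant and double in the product.

The product is `CC[C:4]1=[N:3][S:5][C:8](C)(C)[C@H:9]1CC#N`, a ring of five atoms: C4, N3, S5, C8 and C9. It is drawn with no formal charges. In that ring C4 keeps its ethyl group and its double bond to N3. S5 links N3 to C8. C8 holds S5, C9 and both methyl groups. C9 holds C4, C8, its hydrogen and the cyanomethyl group, and it is drawn with one definite configuration.

Counted from the complex of the two partners, the energies are electronic, at B3LYP-D3(BJ)/def2-SVP in the gas phase; how far a bond has come is measured by the share made of its change in Wiberg bond order from end to end of the path. The barrier comes to 17.2 kcal/mol, the reaction energy to -30.3 kcal/mol. The saddle point in numbers: C4-C9 2.23 Å (bond order 0.30) and S5-C8 2.73 Å (bond order 0.26). On the mean the two forming bonds have come 29% of their way at the saddle point; the 410 steps of its class computed alike show a median of 27%, eight of ten between 22% and 32%: this step lies inside that span. Up to a reaction energy of -33.6 kcal/mol, their median, these steps make up the more downhill half, with saddle points at a median of 26%; the other half at 29%: in this class the bonds have come less far at the saddle points of the more downhill steps; this step is of the less downhill half. Its class beside two others computed alike, in the order of their median reaction energies; each gives that median and the median of how far the bonds have come at the saddle points: this step's class, 410 steps: -33.6 kcal/mol, 27%; a Wolff rearrangement, 90 steps: -23.2 kcal/mol, 40%; a loss of dinitrogen from a 2,5-disubstituted tetrazole to a nitrile imine, 74 steps: +20.4 kcal/mol, 68%. Eight of ten or more of the steps of this step's class keep within 5 points of its median; allow for as much on a next step of the class; less far the more downhill that next step is. B3LYP-D3(BJ)/def2-SVP puts this step's reaction energy too high: on the same geometries ωB97M-V/def2-TZVP gives -38.6 kcal/mol. At ωB97M-V/def2-TZVP the median reaction energy for this step's class would be about -44 kcal/mol in place of -33.6 kcal/mol. At ωB97M-V/def2-TZVP the median reaction energy for the Wolff rearrangement would be about -33 kcal/mol in place of -23.2 kcal/mol.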